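`CC(=O)[N-:3]/[N+:9](C)=[N:2]/C.C1[CH:5]=[CH:1]1`

Two bonds have to be made in this step, N2-C5 and N3-C1, and the reaction as drawn is `CC(=O)[N-:3]/[N+:9](C)=[N:2]/C.C1[CH:5]=[CH:1]1>>CC(=O)[N:3]1[N:9](C)[N:2](C)[C@H:5]2C[C@@H:1]12`. N2 and N3 belong to one of the starting molecules, C5 and C1 to the other. No bond is drawn as breaking outright; beside the new bonds, the drawing shows that N2-N9 drops to a single bond and that C5-C1 drops to a single bond.

The molecule `C/[N:2]=[N+:9](\C)[N-:3]C(C)=O` is a chain of three nitrogen atoms. N3 at one end carries the formal negative charge and an acetyl group, N9 in the middle carries the formal positive charge and a methyl group, and N2 at the other end carries a methyl group and is double-bonded to N9. The other molecule, `[CH:1]1=[CH:5]C1`, holds its double bond between C5 and C1 inside a three-membered ring, whose third member is a methylene group. C5 bonds to N2 and C1 bonds to N3, so a ring closes through both ends of the nitrogen chain. In the product `CC(=O)[N:3]1[C@@H:1]2C[C@@H:5]2[N:2](C)[N:9]1C`, the atoms N3, N9, N2, C5 and C1 make up a five-membered ring, which shares C5 and C1 with the three-membered ring. N9 gains no new bond of its own. The methylene group, the acetyl group on N3 and the methyl groups on N9 and N2 all stay in place as drawn.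

As drawn, from left to right, this step is a 1,3-dipolar cycloaddition of an azimine to an alkene.

The drawing itself is silent on the energy of this step and on the position of its transition state; those matters belong to the calculation. Following the atoms along the path takes two conventions. Barriers are counted from the complex of the two partners; unless something else is named they are given in electronic energy, in the gas phase, at B3LYP-D3(BJ)/def2-SVP. Bond orders are Wiberg bond orders in the IAO basis and charges are IAO charges.

How far apart do N2 and C5 stand on the path, and N3 and C1? 2% into the stretch of the path in which the bonds change, the electronic energy at B3LYP-D3(BJ)/def2-SVP in the gas phase stands at 1.6 kcal/mol above the complex of the two partners; N2-C5 is 2.61 Å long (bond order 0.07), N3-C1 is 2.72 Å long (0.06).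

Where does the transition state lie? The transition state lies at 35% of the stretch of the path in which the bonds change. Judged by how far the bond changes have come, the transition state is early. How high does it stand? The climb to it comes to a 4.7 kcal/mol barrier in electronic energy above the complex of the two partners at B3LYP-D3(BJ)/def2-SVP in the gas phase. Set beside it is an 8.0 kcal/mol barrier in electronic energy above the complex of the two partners at ωB97M-V/def2-TZVP//B3LYP-D3(BJ)/def2-SVP in the gas phase. The path runs in one stage. At the transition state the reacting atoms form a ring of five atoms, and the shape is exo.

What do N2-C5 and N3-C1 look like past the transition state? 51% into the stretch of the path in which the bonds change, the electronic energy at B3LYP-D3(BJ)/def2-SVP in the gas phase stands at 2.3 kcal/mol above the complex of the two partners; N2-C5 is 2.01 Å long (bond order 0.50), N3-C1 is 2.19 Å long (0.38). The point at 51% of that stretch is not the path's end: its energy stands 57.3 kcal/mol above the minimum at the product end of the path. The step as a whole has a reaction energy in electronic energy between the minima at the two ends of the path at B3LYP-D3(BJ)/def2-SVP in the gas phase that comes to -55.0 kcal/mol.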